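What could the forecaster see, and what was hidden from it? It had the drawn structures, the list of bonds that change, and the question asked. It had no energy, no length and no bond order from the calculation. The starting point is the whole reaction, `Cl[C:4]1=[CH:9][CH:5]=[CH:8]C1.O=C1C=C(Cl)C(=O)[CH:2]=[CH:1]1>>O=C1C=C(Cl)C(=O)[C@@H:2]2[C@:4]3(Cl)C[C@@H:8]([CH:5]=[CH:9]3)[C@H:1]12`. To fix the names, partner A is `Cl[C:4]1=[CH:9][CH:5]=[CH:8]C1`, which bears C4, C5, C8 and C9, and partner B is `O=C1[CH:1]=[CH:2]C(=O)C(Cl)=C1`, which bears C1 and C2. In partner A a chlorine sits on C4, while C8 bears only hydrogen. In partner B both C1 and C2 stand next to a carbonyl carbon, and the chlorine of that molecule sits on the other double bond of the ring. C4-C2 forms and C8-C1 forms. C4-C9 drops to a single bond, C5-C8 drops to a single bond, C2-C1 drops to a single bond, and C9-C5 rises to a double bond. The reacting atoms form a ring of six atoms at the transition state, and its shape is exo.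

What did the forecaster make of this? The forecaster reasoned that the two carbonyl groups and the extra chlorine make partner B electron-poor. It thought of partner A as an electron-rich diene that is already set up for ring closure, so the barrier should be low for a cycloaddition of this type. It expected the chlorine at the reacting terminus and the exo arrangement to put the barrier somewhat above that of an unsubstituted diene. On the lengths, the forecaster argued that the carbonyl groups activate C1 and C2 about equally, so that any difference should come from partner A. The forecaster thought that the chlorine makes C4 a less nucleophilic terminus. The bond at C4 should then be the longer of the two at the saddle point, and the bond at C8 should be the shorter. The forecaster judged that both bonds would still be long relative to the product and that the diene would have kept its conjugation, so it expected a central transition state.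

What has to be known first is the geometry of the saddle point. Is it a true saddle point at all? The optimised structure has a single imaginary frequency of 427i cm-1. How far apart are the chlorine-bearing carbon and its new neighbour? The calculation finds a C4-C2 distance of 2.32 Å at the transition state, against a C4-C2 distance of 1.59 Å at the product end of the path. The blind forecast of 2.42 Å for C4-C2 at the transition state is 0.10 Å longer than the calculated value and counts as a hit. And the other pair of carbons? There the same structure shows a C8-C1 distance of 2.10 Å, to be set beside a C8-C1 distance of 1.58 Å at the product end of the path. For this second distance, the blind forecast of 2.14 Å for C8-C1 at the transition state is 0.04 Å longer than the calculated value and counts as a hit.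

Distances alone do not say how much bonding there is. For that a convention is needed: the charges are IAO charges and the bond orders are of Wiberg's kind, in the IAO basis, at B3LYP-D3(BJ)/def2-SVP. In these terms C4-C2 has covered 35% of the way to its product bond order at the transition state, and C8-C1 has covered 47% of the way to its product bond order. The path itself has been followed too: along the path the bonds change in one stage. Where does that place the saddle point between the two ends? As the measure of that, the two forming bonds have made 41% of their change in bond order on average at the transition state. The blind forecast that the transition state would be central holds: the saddle point is central.

How high is the climb, and what is it made of? An energy means nothing until its terms are fixed: unless something else is named, an energy here is an electronic energy at M06-2X/def2-TZVP on geometries from B3LYP-D3(BJ)/def2-SVP in the gas phase, and a barrier is counted from the separated molecules. At the level of the geometries the climb can be taken apart, and the 19.4 kcal/mol of electronic energy to distort partner A, the 11.3 kcal/mol of electronic energy to distort partner B and the electronic interaction energy of -25.1 kcal/mol between them add up to the barrier of 5.6 kcal/mol in electronic energy above the separated molecules at B3LYP-D3(BJ)/def2-SVP in the gas phase. What lies on the far side? The product end comes out with a reaction energy of -22.4 kcal/mol in electronic energy between the separate, relaxed molecules of the two sides at M06-2X/def2-TZVP//B3LYP-D3(BJ)/def2-SVP in the gas phase. The barrier that was asked for remains. The computed answer is a 12.4 kcal/mol barrier in electronic energy above the separated molecules at M06-2X/def2-TZVP//B3LYP-D3(BJ)/def2-SVP in the gas phase. Held against it, the blind forecast of 15.0 kcal/mol for the barrier in electronic energy above the separated molecules at M06-2X/def2-TZVP//B3LYP-D3(BJ)/def2-SVP in the gas phase lies 2.6 kcal/mol over the calculated value.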